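`O=[C:7]([N:8]=[N+:9]=[N-:3])[c:6]1cccc(F)c1>>[N:3]#[N:9].O=[C:7]=[N:8][c:6]1cccc(F)c1` and `N#Cc1cc[c:6]([C:7](=O)[N:8]=[N+:9]=[N-:3])cc1>>N#Cc1cc[c:6]([N:8]=[C:7]=O)cc1.[N:9]#[N:3]`

The two reactions shown share their class: either one, taken from left to right as drawn, is a Curtius rearrangement.

Same in both: one molecule on the left-hand side, an acyl azide, and two on the right-hand side, an isocyanate and dinitrogen, with the same labels on the reacting atoms. The left-hand chain runs from ring carbon C6 through the carbonyl carbon C7 to N8, N9 and the end nitrogen N3. On the right-hand side, the C6-N8 bond forms, so N8 stands between C6 and C7. The C6-C7 bond and the N8-N9 bond are gone. C7-N8 rises to a double bond, and N9-N3 rises to a triple bond, the one bond of the dinitrogen.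

The one group changed is the aryl group: 3-fluorophenyl in the 3-fluorophenyl member, 4-cyanophenyl in the 4-cyanophenyl member. It stands on C7 on the left-hand side and on N8 on the right-hand side, so its ring atom C6 is itself an atom whose bonds change. The fluorine of the 3-fluorophenyl member is further off, on a ring carbon two ring bonds from C6. The cyano group of the 4-cyanophenyl member is on the ring carbon opposite C6, three ring bonds away.

The structures of reactants and products were optimised once, in the gas phase, and both media use them; a reaction energy is, for both members, the difference between the separate, relaxed molecules of the two sides, left-hand side subtracted from right-hand side; lower means further towards the negative; at 1.0 kcal/mol or less apart, two reaction energies are too close to call; the reaction energies compared are electronic ones, from the single level B3LYP-D3(BJ)/def2-SVP.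

In the gas phase, -44.2 kcal/mol is computed as the reaction energy of the 3-fluorophenyl member, -45.1 kcal/mol as that of the 4-cyanophenyl member; neither is named as the lower, since 0.9 kcal/mol is too close to call.

The 3-fluorophenyl member has a reaction energy of -43.6 kcal/mol in a conductor-like polarizable continuum model of acetonitrile, the 4-cyanophenyl member one of -45.0 kcal/mol: a difference of 1.4 kcal/mol, and the 4-cyanophenyl member lies lower.

Run the 4-cyanophenyl member's reaction forwards and the 3-fluorophenyl member's backwards, on paper: the energy of that exchange is the 4-cyanophenyl member's reaction energy less the 3-fluorophenyl member's.

From the gas phase to the conductor-like model of acetonitrile, +0.6 kcal/mol is the shift of the 3-fluorophenyl member's reaction energy and +0.1 kcal/mol that of the 4-cyanophenyl member's; the difference was -0.9 kcal/mol and becomes -1.4 kcal/mol: a change of 0.5 kcal/mol.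

For 297 counted pairs from 203 reactions of the class, by size, reaction energies shift by 0.6 kcal/mol in the median and differences change by 0.4 kcal/mol; eight in ten differences change by no more than 0.9 kcal/mol; of 148 pairs with a lower member in the gas phase, that member is still the lower in the conductor-like model of acetonitrile in 124, the other one in none, and the call is too close in 24; this pair is one of the pairs counted for the class.

Looking ahead to the next pair of this class, the difference in the gas phase serves as the estimate in the conductor-like model of acetonitrile, to within 0.9 kcal/mol eight times out of ten; in 124 of the 148 ranked pairs the lower member stays the same; one reaction energy alone shifts by 0.6 kcal/mol in the median, more than the 0.4 kcal/mol of a difference but short of double; agreement between the two settings is counted; the accuracy of the continuum model is a separate matter.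

Held against that rule, this pair's difference changes by 0.5 kcal/mol, within the rule's 0.9 kcal/mol; no ranking can be given in the gas phase; in the conductor-like model of acetonitrile the 4-cyanophenyl member is the lower.

How often such an estimate holds was counted on some computed cases of the class; for further cases it may hold less often.

With the geometries unchanged, a better level, ωB97M-V/def2-TZVP, gives gas-phase reaction energies of -53.3 kcal/mol for the 3-fluorophenyl member and -54.0 kcal/mol for the 4-cyanophenyl member.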